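`C[C:4](=O)[N:2](C)[CH:7](C)[O:3]O`

The ring of four reacting atoms at the saddle point, made up of C4, N2, C7 and O3, belongs to this reaction: `C[C:4](=O)[N:2](C)[CH:7](C)[O:3]O>>C/[N:2]=[CH:7]\C.C[C:4](=O)[O:3]O`. The steps of one class all share one pattern of changing bonds between the same elements; in this step a carbon-oxygen bond forms, a carbon-nitrogen bond breaks, a carbon-oxygen bond breaks and a carbon-nitrogen single bond becomes a double bond; the members are steps that start from one molecule, taken from two public data sets and computed anew. The sorting looks at the changing bonds and at which of them share an atom, at nothing beyond in the molecule; the members hold up to 10 non-hydrogen atoms.

The reactant is an open-chain tertiary amide that also carries a hydroperoxy group. Its nitrogen, N2, bears three carbon substituents: a methyl group, the carbonyl carbon C4 and the saturated carbon C7. Besides N2, C4 bears a methyl group and a doubly bonded oxygen, which together with C4 make up the acetyl group. Besides N2, C7 bears one hydrogen, a methyl group and O3, and O3 in turn bears a hydroxyl group. C4 and O3, the two atoms that become bonded, are joined in the reactant through N2 and C7. In the same step C4-O3 forms, N2-C4 breaks, C7-O3 breaks and C7-N2 rises to a double bond. One molecule gives two: an imine, in which N2 now has a double bond to C7 and a methyl group as its one other substituent, and peroxyacetic acid, in which the acetyl carbon C4 now bears O3 in place of N2.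

One level throughout, B3LYP-D3(BJ)/def2-SVP, gas phase, geometries and harmonic frequencies included; in this class one molecule passes through the saddle point; each barrier is taken from the minimum at the reactant end of the path. Zero-point energy is what a molecule's vibrations keep at absolute zero; a barrier takes in its change from starting point to saddle point. For this step the calculation gives 48.3 kcal/mol in electronic energy and 45.9 kcal/mol with zero-point energy: its correction is -2.4 kcal/mol. 134 steps of the class are counted: their median correction is -3.2 kcal/mol, and four of five run from -4.0 kcal/mol to -2.3 kcal/mol; this step's correction lies inside that range. A margin of 0.9 kcal/mol around the electronic barrier less 3.2 kcal/mol took in at least four in five of these steps: keep it for a further step. Checked on this step itself: 45.1 kcal/mol from the rule, 45.9 kcal/mol from the calculation, a distance of 0.8 kcal/mol, inside the margin.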